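Start with what is drawn. One reactant is `C=NN=C`, two methylene ends joined through two nitrogens; with labels it reads `[N:11]([N:9]=[CH2:7])=[CH2:4]`. C4 is a methylene carbon double-bonded to N11, N11 is single-bonded to N9, and N9 is double-bonded to the other methylene carbon, C7. The other reactant is `CCCO`, labelled `C[CH2:3][CH2:10][OH:5]`. Its hydroxyl oxygen O5 carries H5 and sits on the methylene carbon C10, and C10 is bonded to C3, a methylene carbon that bears a methyl group.

The products are `[CH2:10]=[O:5]` and `[CH2-:7]/[NH+:9]=[N:11]/[CH2:4][CH2:3]C`. Setting the two sides next to each other gives four bonds to account for. O5-H5 breaks and C10-C3 breaks. H5-N9 forms and C3-C4 forms. C10-O5 and N9-N11 rise to double bonds, and C4-N11 and C7-N9 drop to single bonds. In the drawn product N9 bears a formal positive charge and C7 a formal negative one. The reacting atoms C3, C4, N11, N9, H5, O5 and C10 close a ring of seven at the transition state.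

What would one expect from these drawings alone? The forecaster reasoned that a hydrogen handed between two electronegative atoms should reorganise easily. It reasoned that moving the carbon from C10 to C4 would demand a long partial bond. The forecaster therefore expected H5-N9 to be further along than C3-C4 at the saddle point, with the hydrogen close to nitrogen and the alkyl carbon still distant from C4. On the energy, the forecaster argued that breaking an unactivated saturated carbon-carbon bond should be costly. It thought that the new carbonyl and the new carbon-carbon bond would be the only compensation, while the product would carry separated charges with nothing on C7 to stabilise them. A very high barrier was expected.

Now the saddle point itself. The calculation gives lengths of 1.11 Å for H5-N9 and 2.33 Å for C3-C4 and 1.47 Å for O5-H5 and 2.27 Å for C10-C3 at the transition state. On the hydrogen-nitrogen distance, the forecast of 1.30 Å for H5-N9 came out 0.19 Å too long. On the new carbon-carbon contact, the forecast of 2.20 Å for C3-C4 came out 0.13 Å too short, which counts as a hit.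

How far has each bond come? A word on the measures used: bond orders are Wiberg bond orders in the IAO basis and charges are IAO charges, at B3LYP-D3(BJ)/def2-SVP on the data set's geometries. For the two forming bonds, H5-N9 has made 77% of its change in bond order at the transition state, and C3-C4 has made 36% of its change in bond order. For the two breaking bonds, O5-H5 has made 74% of its change in bond order, and C10-C3 has made 65% of its change in bond order. On which forming bond is further along: the blind forecast that H5-N9 would be further along than C3-C4 at the transition state holds: at the transition state, H5-N9 is further along than C3-C4. The new carbon-carbon bond can also be set against the old one: C10-C3 is further along than C3-C4 at the transition state. What does the migrating carbon look like between its two partners? The calculation gives a charge of -0.39 e on C3 at the transition state, next to a charge of 0.07 e on C10 and a charge of -0.10 e on C4. Over the whole ring, the four forming and breaking bonds have made 63% of their change in bond order on average, and the transition state is late.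

That leaves the energies, and here a convention is needed: the level is B3LYP-D3/TZVP in the gas phase and the energies are given in electronic energy, unless something else is named; a barrier is counted from the separate reactants, each as the data set optimised it on its own. The energies are the RGD1 data set's own, at B3LYP-D3/TZVP; the set assigned the saddle point to this reaction with a trained classifier and reports no path followed from it at a DFT level; bond orders and charges are ours, at B3LYP-D3(BJ)/def2-SVP on the data set's geometries. For the forward climb the calculation gives a barrier of 67.2 kcal/mol in electronic energy at B3LYP-D3/TZVP in the gas phase (above the separate reactants, each as the data set optimised it on its own). On that number, the blind forecast of 70.0 kcal/mol for the barrier in electronic energy at B3LYP-D3/TZVP in the gas phase (above the separate reactants, each as the data set optimised it on its own) came out 2.8 kcal/mol too high. For the two sides set against each other the calculation gives a reaction energy of 20.7 kcal/mol in electronic energy at B3LYP-D3/TZVP in the gas phase (between the molecules of the two sides, each as the data set optimised it on its own). For the way back the calculation gives a 46.4 kcal/mol reverse barrier in electronic energy at B3LYP-D3/TZVP in the gas phase (above the separate products, each as the data set optimised it on its own). A second calculation, at the more reliable ωB97M-V/def2-TZVP//B3LYP-D3(BJ)/def2-SVP and with each molecule at its lowest located minimum, gives this step a forward barrier of 76.1 kcal/mol.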